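The forecaster thought at once of a shift of a saturated carbon between two neighbouring atoms. What do the drawn structures themselves say? In the reactant `C/C(N)=[N+:8](\[O-:5])[CH2:2]C` the ethyl carbon C2 is bonded to N8, which carries a formal positive charge, and N8 is bonded to O5, which carries a formal negative charge. In the product `C/C(N)=[N:8]\[O:5][CH2:2]C` the same carbon is bonded to O5, and neither atom has a formal charge. Between the two pictures C2-O5 forms and C2-N8 breaks. The three reacting atoms make a ring of three at the saddle point.

What has to be known to guess the height of the barrier? The forecaster reasoned that the migrating carbon has only a sigma orbital to offer to both neighbours. It reasoned that a bridged array of three centres would be orbitally awkward, so the climb should be costly whatever the driving force. The forecaster thought that the amino and methyl groups on the amidine carbon would steady the reactant and would give the barrier no help. It reasoned that a nucleophilic oxide oxygen and a weakened bond to the positive nitrogen should keep the barrier from being greater.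

What has to be known to guess the two distances? The forecaster argued that the nitrogen-oxygen distance would be short, so both partial bonds should be stretched and close to each other in length. It expected the breaking bond to be slightly the shorter of the two. And where would the saddle point stand between the two sides? The forecaster judged that the driving force and the large intrinsic cost of bridging would offset each other, so it expected a central transition state.

Now the geometry. The calculation gives lengths of 1.94 Å for C2-O5 and 1.86 Å for C2-N8 at the transition state. A distance alone does not tell how much bonding remains, and a definition is needed here: by bond order is meant the Wiberg bond order in the IAO basis, by charge the IAO charge, at B3LYP-D3(BJ)/def2-SVP on the data set's geometries. With that in hand the calculation gives a bond order of 0.37 for C2-O5 at the transition state and a bond order of 0.46 for C2-N8. On each bond's share of its change: C2-O5 has made 35% of its change in bond order, and C2-N8 has made 52% of its change in bond order. For the pair as a whole, on average the two forming and breaking bonds stand at 43% of their change in bond order. Where does the charge lie in the three-membered ring? The calculation finds a charge of -0.53 e on O5, a charge of -0.11 e on N8 and a charge of 0.00 e on C2.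

Next the energies, and a convention is needed for them: unless something else is named, an energy here is an electronic energy at B3LYP-D3/TZVP in the gas phase, and a barrier is counted from the reactant as the data set optimised it on its own. Bond orders and charges are ours, at B3LYP-D3(BJ)/def2-SVP on the geometries of the RGD1 data set; the energies are that set's own, at B3LYP-D3/TZVP; the set assigned the saddle point to this reaction with a trained classifier, and it reports no path followed from it at a DFT level. How high is the climb? The calculation gives a barrier in electronic energy at B3LYP-D3/TZVP in the gas phase (above the reactant as the data set optimised it on its own) that comes to 64.2 kcal/mol. How do the two sides compare? The calculation gives a reaction energy in electronic energy at B3LYP-D3/TZVP in the gas phase (between the molecules of the two sides, each as the data set optimised it on its own) that comes to -8.7 kcal/mol. For the way back it gives a 72.9 kcal/mol reverse barrier in electronic energy at B3LYP-D3/TZVP in the gas phase (above the product as the data set optimised it on its own).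

What remains is to set each item beside its number. On the forming bond: the blind forecast of 2.00 Å for C2-O5 at the transition state was 0.06 Å too long, which counts as a hit. On the breaking bond: the forecast of 1.95 Å for C2-N8 was 0.09 Å too long, which counts as a hit. On the place of the saddle point: the blind forecast that the transition state would be central holds: the transition state is central. On the barrier: the blind forecast of 48.0 kcal/mol for the barrier in electronic energy at B3LYP-D3/TZVP in the gas phase (above the reactant as the data set optimised it on its own) was 16.2 kcal/mol too low.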